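Question: what numbers can be quoted as the barrier of the rearrangement `C=C[C@@H:1]([O:6][CH:9]=[CH2:4])[CH:3]=[CH2:5]>>C=C/[CH:1]=[CH:3]/[CH2:5][CH2:4][CH:9]=[O:6]`, and what does each one mean?

Answer. C1 carries three groups: the oxygen O6, the reacting vinyl group C3-C5 and a second vinyl group that takes no part. O6 bears the vinyl unit C9-C4. In the step C4-C5 forms and O6-C1 breaks. C9-O6 rises to a double bond and C1-C3 rises to a double bond, while C4-C9 drops to a single bond and C3-C5 drops to a single bond. The six reacting atoms form a ring in the transition state, a chair.

The forecaster reasoned that cleavage at C1 would leave partial radical or cationic character there. It reasoned that the spectator vinyl group should spread this character out and should bring the barrier below that of the unsubstituted parent ether. For the reaction energy the forecaster argued that the trade of a carbon-oxygen single bond and a carbon-carbon pi bond for a carbon-carbon single bond and a carbon-oxygen pi bond should be favourable. It expected the conjugated diene of the product to add to the release.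

For the energies, the level is M06-2X/def2-TZVP//B3LYP-D3(BJ)/def2-SVP in the gas phase and the energies are given in electronic energy, unless something else is named; a barrier is counted from the reactant at its lowest located minimum. At this level the calculation gives a 30.5 kcal/mol barrier. On the height, the forecast of 26.0 kcal/mol for the barrier came out 4.5 kcal/mol too low. On the balance of the two sides, the blind forecast of -22.0 kcal/mol for the reaction energy between the separate, relaxed molecules of the two sides at M06-2X/def2-TZVP came out 1.4 kcal/mol too low, which counts as a hit.

Zero-point energy is the vibrational energy that a molecule keeps in its ground state. At this level, going from electronic energy to electronic energy with zero-point energy lowers the barrier by 1.4 kcal/mol. Enthalpy adds the thermal energy of motion. Here going from electronic energy to enthalpy lowers the barrier by 1.7 kcal/mol. Free energy adds the entropy term. The calculation gives a 29.6 kcal/mol barrier in free energy (harmonic, 1 atm) above the reactant at its lowest located minimum at M06-2X/def2-TZVP//B3LYP-D3(BJ)/def2-SVP in the gas phase. The treatment after Grimme blends, for each vibration, the entropy of a harmonic oscillator with that of a free rotor, with more rotor for softer vibrations. It gives a 29.5 kcal/mol barrier in free energy (low modes after Grimme, 1 atm) above the reactant at its lowest located minimum at M06-2X/def2-TZVP//B3LYP-D3(BJ)/def2-SVP in the gas phase.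

The starting point is the second choice. The calculation also gives a 28.3 kcal/mol barrier in electronic energy above the minimum at the reactant end of the path at M06-2X/def2-TZVP//B3LYP-D3(BJ)/def2-SVP in the gas phase.

The level is the third choice. On one geometry, the same saddle point gives a barrier in electronic energy above the reactant at its lowest located minimum of 23.1 kcal/mol at B3LYP-D3(BJ)/def2-SVP, 32.9 kcal/mol at M06-2X/def2-SVP, 26.6 kcal/mol at PBE0-D3(BJ)/def2-SVP, 31.0 kcal/mol at ωB97X-D/def2-SVP and 30.5 kcal/mol at M06-2X/def2-TZVP. As for the medium, going from the gas phase to a conductor-like polarizable continuum model of toluene at B3LYP-D3(BJ)/def2-SVP lowers the barrier by 1.1 kcal/mol, and going from the gas phase to a conductor-like polarizable continuum model of acetonitrile at B3LYP-D3(BJ)/def2-SVP lowers the barrier by 2.1 kcal/mol.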